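`Br[c:9]1o[cH:8][cH:6][cH:7]1.C/[CH:2]=[CH:3]/C=O`

Five furans, each carrying one group on a ring carbon next to the oxygen, meet the same unsaturated aldehyde, `C/[CH:2]=[CH:3]/C=O`, in the series discussed here. On the furan side the reacting termini are C9 and C8, the two ring carbons bonded to the oxygen. C9 bears the group that varies, and C8 bears a hydrogen. On the aldehyde side the reacting carbons are C2, which bears a methyl group, and C3, which bears the aldehyde group. For the bromo member, with the furan `Brc1ccco1`, the change is drawn as `Br[c:9]1o[cH:8][cH:6][cH:7]1.C/[CH:2]=[CH:3]/C=O>>C[C@H:2]1[C@:9]2(Br)O[C@@H:8]([CH:6]=[CH:7]2)[C@@H:3]1C=O`. The other four furans differ from it only on C9: `Clc1ccco1` carries chlorine, `COc1ccco1` a methoxy group, `CCc1ccco1` an ethyl group and `CSc1ccco1` a methylthio group.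

What all five share can be read from the drawn structures. C9-C2 forms and C8-C3 forms. C2-C3 drops to a single bond, C9-C7 drops to a single bond, C6-C8 drops to a single bond, and C7-C6 rises to a double bond. At the transition state the reacting atoms form a ring of six atoms in all five members. In each product the ring oxygen remains as a bridge between C9 and C8. C9 then carries the ring oxygen, the varied group, C2 and C7, while C8 carries the ring oxygen, a hydrogen, C3 and C6.

The varied group therefore stands directly on a reacting atom, and it ends up on the carbon next to the one that bears the methyl group. As drawn, the members fall into three groups by the atom that joins the group to C9. The bromo and chloro members have a halogen bonded directly to C9, with nothing beyond it. In the methoxy and methylthio members the atom on C9 is oxygen or sulfur, and that atom carries a methyl group. The ethyl member has a carbon on C9, the start of a saturated chain.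

What might a reader of these structures alone make of such differences? The forecaster reasoned that the aldehyde would make its partner electron-poor and that electron density would flow from the furan toward it. It thought that the group on C9 would act through the occupied frontier orbital of the furan. The forecaster mistook the methylthio group for the strongest donor, although methoxy is the stronger π donor, and expected that methylthio would give the lowest barrier. On that mistaken premise, the methoxy group was expected to come close behind as the next strongest donor. The forecaster judged that the ethyl group would donate only weakly and would land in the middle. The forecaster argued that the halogens would withdraw electron density and would deactivate the furan relative to an alkyl group. Bromine should withdraw less strongly than chlorine, and the bromo member should sit slightly below the chloro member. The chloro member was expected to have the highest barrier of the set.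

The energies come next. Energies are given in electronic energy at ωB97M-V/def2-TZVP//B3LYP-D3(BJ)/def2-SVP in the gas phase, unless something else is named, and a barrier is counted from the separated molecules. As for the five barriers, the blind forecast that the barriers would rise in the order the methylthio member, the methoxy member, the ethyl member, the bromo member and the chloro member stays open: the calculation does not settle it: in rising order of the barrier in electronic energy above the separated molecules at ωB97M-V/def2-TZVP//B3LYP-D3(BJ)/def2-SVP in the gas phase: the methoxy member, 20.0 kcal/mol, and the ethyl member, 20.8 kcal/mol, and the methylthio member, 20.8 kcal/mol, and the bromo member, 20.9 kcal/mol, and the chloro member, 21.0 kcal/mol, about the same. These values lie within a range of 1.0 kcal/mol between the lowest and the highest value of the barrier in electronic energy above the separated molecules at ωB97M-V/def2-TZVP//B3LYP-D3(BJ)/def2-SVP in the gas phase in the series.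

Which other quantity changes from member to member along with the barrier? The reaction energy is the one to ask about next. In rising order of the reaction energy in electronic energy between the separate, relaxed molecules of the two sides at ωB97M-V/def2-TZVP//B3LYP-D3(BJ)/def2-SVP in the gas phase: the methoxy member, -14.2 kcal/mol, and the bromo member, -14.0 kcal/mol, and the chloro member, -14.0 kcal/mol, about the same; the methylthio member, -11.6 kcal/mol, and the ethyl member, -10.9 kcal/mol, about the same.

A second quantity belongs to the saddle point itself. Bond orders are Wiberg bond orders in the IAO basis, at B3LYP-D3(BJ)/def2-SVP. The transition state is central in all five members. Each of the two forming bonds can be followed on its own, beginning with the halogen pair. C9-C2 has made 54% of its change in bond order at the transition state of the bromo member, and C8-C3 has made 34% of its change in bond order. Beside that, C9-C2 has made 54% of its change in bond order at the transition state of the chloro member, and C8-C3 has made 34% of its change in bond order. With oxygen on C9, C9-C2 has made 54% of its change in bond order at the transition state of the methoxy member, and C8-C3 has made 36% of its change in bond order. With carbon on C9, C9-C2 has made 57% of its change in bond order at the transition state of the ethyl member, and C8-C3 has made 34% of its change in bond order. With sulfur on C9, C9-C2 has made 56% of its change in bond order at the transition state of the methylthio member, and C8-C3 has made 37% of its change in bond order.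

The two bonds can also be read as a pair. On average the two forming bonds stand at 44% of their change in bond order at the transition state of the bromo member, and on average the two forming bonds stand at 44% of their change in bond order at the transition state of the chloro member. For the remaining three, on average the two forming bonds stand at 45% of their change in bond order at the transition state of the methoxy member, on average the two forming bonds stand at 45% of their change in bond order at the transition state of the ethyl member, and on average the two forming bonds stand at 47% of their change in bond order at the transition state of the methylthio member.

The geometry offers a view of one of these bonds in its own terms. C9-C2 joins the carbon that bears the varied group to the carbon that bears the methyl group, and its length is the one to look at. The halogen pair shows C9-C2 measuring 1.98 Å at the transition state of the bromo member and C9-C2 measuring 1.97 Å at the transition state of the chloro member. The optimised structures of the remaining three show C9-C2 measuring 1.96 Å at the transition state of the methoxy member, C9-C2 measuring 1.95 Å at the transition state of the ethyl member and C9-C2 measuring 1.96 Å at the transition state of the methylthio member.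

How evenly the two forming bonds change is the remaining question. For the halogen pair the calculation has a synchronicity of 0.77 at the transition state of the bromo member and a synchronicity of 0.77 at the transition state of the chloro member. The other three carry a synchronicity of 0.79 at the transition state of the methoxy member, a synchronicity of 0.74 at the transition state of the ethyl member and a synchronicity of 0.79 at the transition state of the methylthio member.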